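The groups on and next to the reacting atoms can be read off the reaction as drawn: `CC(=O)/[CH:5]=[N+:6](/C)[O-:7].FC(F)(F)[C:8]#[CH:3]>>CC(=O)[C@@H:5]1[N:6](C)[O:7][C:8](C(F)(F)F)=[CH:3]1`. In the nitrone `CC(=O)/[CH:5]=[N+:6](/C)[O-:7]`, the three atoms C5, N6 and O7 form a chain. C5 is doubly bonded to N6 and carries one hydrogen and an acetyl group, whose carbonyl carbon is the direct neighbour of C5. N6 carries a methyl group and a formal positive charge. O7 is bonded to N6 alone and carries a formal negative charge. In the alkyne `FC(F)(F)[C:8]#[CH:3]`, C8 and C3 are joined by the triple bond. C8 carries the trifluoromethyl group, whose three fluorines are bonded to the carbon next to C8, and C3 is the terminal carbon, with one hydrogen. The step drawn here, read from left to right, is a 1,3-dipolar cycloaddition of a nitrone to an alkyne.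

Two bonds form, each between one end of the three-atom chain and one alkyne carbon. C5-C3 is the new carbon-carbon bond, and it joins the carbon bearing the acetyl group to the carbon bearing hydrogen. O7-C8 is the new carbon-oxygen bond, and it joins the anionic oxygen to the carbon bearing the trifluoromethyl group. C5-N6 drops to a single bond, and C3-C8 drops to a double bond. N6-O7 is drawn as a single bond on both sides of the arrow. The product `CC(=O)[C@@H:5]1[N:6](C)[O:7][C:8](C(F)(F)F)=[CH:3]1` is a five-membered ring, which runs C5, N6, O7, C8, C3 and back to C5, and it is drawn with no formal charges. Its one ring double bond lies between C8 and C3. C5 now bears four different partners: hydrogen, the acetyl group, N6 and C3, and the product is drawn with a defined configuration there. N6 bears the methyl group and is bonded to C5 and O7. C8 bears the trifluoromethyl group and is bonded to O7, while C3 keeps its hydrogen. The acetyl, methyl and trifluoromethyl groups pass into the product unchanged. At the saddle point the reacting atoms form a ring of five atoms, and the carbonyl of the acetyl group is s-trans to the C5-N6 double bond.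

Energies are electronic, at B3LYP-D3(BJ)/def2-SVP in the gas phase, counted from the complex of the two partners; how far a bond has come means the share made of its change in Wiberg bond order between the path's two ends. 12.4 kcal/mol up to the saddle point, -42.6 kcal/mol from end to end of the path. The saddle point has C5-C3 at 2.19 Å (bond order 0.33) and O7-C8 at 2.07 Å (bond order 0.32). On the mean the two forming bonds have come 31% of their way at the saddle point; the 223 steps of its class computed alike show a median of 31%, eight of ten between 28% and 33%: this step lies inside that span. Cut in two at their median reaction energy, -43.3 kcal/mol, these steps part so: the more downhill half has its saddle points at a median of 29%, the other half at 32%: in this class the bonds have come less far at the saddle points of the more downhill steps; this step is of the less downhill half. Three classes, computed alike and ordered by their median reaction energies, each with that median and, behind it, the median of how far the bonds have come at its saddle points: this step's own class, 223 steps: -43.3 kcal/mol, 31%; 45 steps of the kind a 1,3-dipolar cycloaddition of an azimine to an alkene: -26.9 kcal/mol, 39%; 408 steps of the kind a cheletropic loss of sulfur dioxide from a 3-sulfolene to a diene: +1.1 kcal/mol, 54%. In this step's class the bonds have come within 3 points of the class's median in eight of ten or more of the steps: so much to allow for on a next step of the class; less far the more downhill that next step is. At the more reliable ωB97M-V/def2-TZVP the median reaction energy for the cheletropic loss of sulfur dioxide from a 3-sulfolene to a diene would be about +14 kcal/mol in place of +1.1 kcal/mol.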